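The first thought on seeing these structures concerns the methanol: `[O:1]=[c:6]1[nH:2]c(c2c3c(c(oc3=O)=O)c3c4ccccc4[nH]c3c12)=O.C[OH:7]>>c1([n:2][c:6](c2c3[nH]c4c(c3c3c(c21)c(=O)oc3=O)cccc4)[OH:1])=O.C[OH:7]`. The forecaster had the drawings, the bonds that change, the method and the questions, but no number. The forecaster reasoned that methanol would act as a proton shuttle, with O7 taking H2 from N2 and giving H7 to O1. It reasoned that this relay would spare the molecule a direct shift between the two sites. The double transfer should be concerted but not synchronous. The forecaster judged the step to be uphill because a stabilized imide unit would give way to a less favourable carbon-nitrogen double bond and hydroxyl arrangement. The forecaster argued that the second carbonyl next to N2 would make the proton on nitrogen fairly acidic and would help delocalize the developing negative charge. That should lower the barrier. The same neighbour should also make O1 a poorer base. The forecaster thought that the five-membered ring would splay the nitrogen and oxygen sites apart. The relay could then not close as comfortably as in an open amide. The forecaster assumed that the electron-poor core would weaken O1 further as a base and would aid the loss of the proton from nitrogen. The forecaster concluded that the barrier should lie somewhat above the energy of the step itself. Both protons should be in flight at the transition state. H7 should have moved toward O1, with H7-O7 stretched. H2 should be substantially bonded to O7 because it comes from the acidic nitrogen. The forecaster pictured methanol with slightly more of its new bond than of its old one.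

The change drawn is a proton shift from a nitrogen to the oxygen of the carbonyl group beside it, with methanol carrying the proton. In the substrate, N2 bears H2 and C6 carries O1 as a carbonyl oxygen, and in the methanol O7 bears H7. In the product, O1 bears the former H7, O7 bears the former H2 and N2 bears no hydrogen. O1-H7 and H2-O7 form, while N2-H2 and H7-O7 break. The origin of coordinates and energies is OrbMol v2 (a neural network potential). The potential mimics ωB97M-V/def2-TZVPD. A small network taught on like steps at the potential's target DFT level corrected the electronic energies. The scale is gas-phase electronic energy, from the two partners' complex. The calculation yields a barrier of 21.2 kcal/mol; the blind forecast of 24.0 kcal/mol for the barrier came out 2.8 kcal/mol too high. For the step as a whole there is a reaction energy that comes to 15.1 kcal/mol between the minima at either end, the products staying together as one complex. Only one starting conformer and arrangement of the partners was followed.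

Now the geometry of the reacting bonds. In the reactant the bonds that break show N2-H2 measuring 1.02 Å at the path's reactant end and H7-O7 measuring 0.97 Å in the path's first minimum. In the product the bonds that form show O1-H7 of length 1.01 Å at the path's end and H2-O7 measuring 0.98 Å at the path's product end. The computed saddle point shows N2-H2 measuring 1.53 Å at the saddle point and O1-H7 measuring 1.34 Å at the saddle. GFN2-xTB yielded the bond orders, of Wiberg's kind. For these same atoms the saddle point carries a bond order of 0.18 for N2-H2 in the transition state and a bond order of 0.29 for O1-H7. The bonds from C6 to its neighbours N2 and O1 show a bond order of 1.40 for C6-N2 and a bond order of 1.43 for O1-C6. Turning to methanol, the structure has an H2-O7 length of 1.06 Å at the saddle point; the guess of 1.20 Å for H2-O7 turned out 0.14 Å too long. The same contact carries a bond order of 0.66 for H2-O7. H2-O7 at the saddle point, 1.06 Å, is shorter than O1-H7, 1.34 Å. The old bond of methanol has a bond order of 0.54 for H7-O7 at the transition state. Its length completes the picture, with H7-O7 of length 1.12 Å at the saddle point; the forecast of 1.32 Å for H7-O7 was 0.20 Å too long. Electronic energies hold no zero-point energy, while a hydrogen moves in this step.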